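`Fc1ccc([C:4](=[CH2:8])[N-:2][N+:3]#[C:5]c2ccccc2)cc1`

Which bonds have to be made and broken among the labelled atoms C4, C5, C8, N2 and N3 in `Fc1ccc([C:4](=[CH2:8])[N-:2][N+:3]#[C:5]c2ccccc2)cc1>>Fc1ccc([C:4]2=[N:2][N:3]=[C:5](c3ccccc3)[CH2:8]2)cc1`?

As drawn, from left to right, this step is a 1,5-electrocyclisation of an N-vinyl nitrile imine.

What is the reactant? In `[CH2:8]=[C:4]([N-:2][N+:3]#[C:5]c1ccccc1)c1ccc(F)cc1` the reacting atoms form an open chain that runs C8, C4, N2, N3, C5. C8 is a methylene end, doubly bonded to C4. C4 is singly bonded to N2, which carries a formal negative charge. N2 is bonded to N3, which carries a formal positive charge, and N3 is triply bonded to C5. The two formal charges stand on neighbouring atoms, and the molecule as a whole is neutral.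

What is the product? The structure `Fc1ccc([C:4]2=[N:2][N:3]=[C:5](c3ccccc3)[CH2:8]2)cc1` has a five-membered ring, and no atom in it carries a formal charge. Going round that ring, one meets C4, N2, N3, C5 and C8, and C8 is bonded back to C4. The ring holds two double bonds, each from a carbon to a nitrogen, and the methylene carbon C8 stands between the two carbons that carry them.

Which bonds change, then? One bond forms: C5-C8, the new bond that joins the two ends of the chain. No bond breaks outright. Three bonds change their order instead. N2-C4 rises to a double bond. C5-N3 drops from a triple to a double bond. C4-C8 drops to a single bond. Between the two nitrogens, a single bond is drawn on both sides of the arrow.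

What do the reacting atoms bear? C4 carries a phenyl ring with a fluorine para to the point of attachment. C5, one atom of the new bond, carries an unsubstituted phenyl ring. C8, the other atom of the new bond, carries two hydrogens on both sides of the arrow and no other group. N2 and N3 carry no substituent at all. Next to C8 stands C4 with its fluorinated ring, and next to C5 stands N3.

How far has the new bond come at the saddle point, and where does that place this step among its like?

Energies are electronic, at B3LYP-D3(BJ)/def2-SVP in the gas phase, counted from the minimum at the reactant end of the path; how far a bond has come means the share made of its change in Wiberg bond order between the path's two ends. The step has a barrier of 15.8 kcal/mol and a reaction energy of -42.4 kcal/mol. At the saddle point C5-C8 measures 2.42 Å (bond order 0.31).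

The forming bond has come 26% of its way at the saddle point; the 104 steps of its class computed alike show a median of 26%, eight of ten between 25% and 28%: this step lies at that median. Cut in two at their median reaction energy, -39.9 kcal/mol, these steps stand so: the more downhill half has its saddle points at a median of 26%, the other half at 27%: within a point of each other: in this class the two halves do not part; this step is of the more downhill half. The 154 classes computed alike, cut in three by their median reaction energies: in the most downhill third (-108.0 kcal/mol to -35.0 kcal/mol) the classes' saddle points lie at a median of 26%, in the middle third at 39%, in the third at the uphill end (-10.0 kcal/mol to +38.3 kcal/mol) at 51%; this step's class, at -39.9 kcal/mol, is of the first third; for related steps textbooks know this direction, the more downhill the earlier the saddle point, as the Hammond postulate. Within 2 points of the median of this step's class: there lie eight of ten or more of its steps, and so much a next step of the class has to allow for. On the same geometries the more reliable ωB97M-V/def2-TZVP gives this step a reaction energy of -52.7 kcal/mol. At ωB97M-V/def2-TZVP the median reaction energy for this step's class would be about -51 kcal/mol in place of -39.9 kcal/mol.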